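At the transition state of this step, how close do the two reacting carbons stand, and what does it cost to bring them there? The reaction as drawn is `N1(C[C@H]2O[C@@H](C1=O)[C@@H](O2)C(N1CCCCC1)=O)[CH:9]CC(C)C.N#C[CH:7]=[CH2:5]>>N1(CCCCC1)C([C@@H]1O[C@@H]2O[C@H]1C(=O)N([C@H:9](CC(C)C)[CH2:5][CH:7]C#N)C2)=O`. In kind, the step is an attack of a carbon radical on an alkene that bears an acceptor group.

The labels show what has to change. C9 is the radical carbon of the substrate: it bears a hydrogen, an isobutyl group and a ring nitrogen, and that nitrogen is also bonded to a carbonyl carbon. In the acrylonitrile, C5 is the terminal methylene carbon and C7 is the carbon that carries the cyano group. One bond forms, C9-C5. C5-C7 turns into a single bond, and in the product C7 is the radical carbon, bonded to one hydrogen, to C5 and to the cyano group.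

How far apart are C9 and C5 at the saddle point, and how stretched is C5-C7 there? The saddle point shows a C9-C5 separation of 2.26 Å at the saddle point and a C5-C7 distance of 1.36 Å in the transition state. Beside these stand the two other pictures of the second bond: a C5-C7 distance of 1.33 Å at the reactant end of the path and a C5-C7 distance of 1.49 Å in the path's last minimum. The new bond appears with C9-C5 measuring 1.55 Å at the path's end.

How high does the barrier lie? The energies share one convention: barriers start from the partners' complex, in gas-phase electronic energy. The neural network potential OrbMol v2 provided structures and energies. The computation shows a barrier of 5.7 kcal/mol. What is the energy balance of the whole step? The computed answer is a reaction energy of -21.3 kcal/mol, from start to end of the path. A single conformer and arrangement of the partners was followed, and a lower one is not ruled out. The potential approximates ωB97M-V/def2-TZVPD.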